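Which bonds change in `CC(C)(C)[C:10]1=[CH:11][C@H:7]2[N:5]=[N:3][C@:4]1(C)[N:9]=[N:1]2>>CC(C)(C)[c:10]1[c:4](C)[n:3][n:5][cH:7][cH:11]1.[N:1]#[N:9]`, how large is the barrier of this step, and what does its class say about a next step?

The bonds to break are C4-N9 and N1-C7, and every bond of the products joins atoms already bonded in the reactant.

The step drawn here, read from left to right, is a retro-Diels-Alder loss of dinitrogen from the bicyclic adduct of an azine and an alkyne.

The reactant `CC(C)(C)[C:10]1=[CH:11][C@H:7]2[N:5]=[N:3][C@:4]1(C)[N:9]=[N:1]2` has two bridgeheads, C4 and C7, joined by three two-atom bridges: N3 double-bonded to N5, N9 double-bonded to N1, and C10 double-bonded to C11. C4 bears a methyl group and C7 a hydrogen; C10 bears a tert-butyl group and C11 a hydrogen. The step detaches the bridge of N9 and N1 from both bridgeheads, and N9-N1, a double bond in the reactant, becomes the triple bond of dinitrogen, `N#N`. What is new in the other product, `C[c:4]1[n:3][n:5][cH:7][cH:11][c:10]1C(C)(C)C`, is its pyridazine ring, which runs through C4, N3, N5, C7, C11 and C10. C4 now bears its methyl group and is bonded to N3 and C10; C7 bears its hydrogen and is bonded to N5 and C11.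

Barriers from the reactant at its lowest located minimum, in electronic energy, in the gas phase, on geometries optimised at B3LYP-D3(BJ)/def2-SVP.

1.0 kcal/mol at B3LYP-D3(BJ)/def2-SVP, 1.9 kcal/mol at ωB97M-V/def2-TZVP: this step's barrier moves by +0.9 kcal/mol between the two.

The 54 steps of its class computed alike show +0.9 kcal/mol in the median for that change, eight of ten between +0.7 kcal/mol and +1.1 kcal/mol: this step lies inside that span.

What carries over to a next step computed alike is the barrier at B3LYP-D3(BJ)/def2-SVP plus the class's median, with an allowance of 0.2 kcal/mol, as an estimate of the barrier at ωB97M-V/def2-TZVP: it held in eight of ten or more of these steps.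

If nothing is added, this step's barrier at B3LYP-D3(BJ)/def2-SVP is 0.9 kcal/mol off the one at ωB97M-V/def2-TZVP; the sum comes to 1.9 kcal/mol with the median, 0.0 kcal/mol away: within the allowance.

This step is one of the 54 steps counted.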